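Here is the step on the board, and I want you to start with what sits on the reacting atoms: `C[Si](C)(C)C[CH2:4][C:1]Cl>>C[Si](C)(C)C/[CH:4]=[CH:1]\Cl`. On the left, C1 bears a chlorine atom and is joined to C4, and you will find no hydrogen on it at all. C4 bears two hydrogens, one of them named H4, and a methylene group. That methylene group links C4 to the silicon of a trimethylsilyl group. The step drawn here, read from left to right, is a 1,2-shift of hydrogen in a singlet carbene.

So what do you have on each side? On the left you have one molecule, and on the right you have one molecule, built from the same atoms. Nothing comes in from outside and nothing leaves.

Which bonds change? Take the hydrogen first. H4 is bonded to C4 on the left and to C1 on the right, so the H4-C4 bond breaks and the H4-C1 bond forms. That makes one bond formed and one broken, and the third change lies between the two carbons that trade the hydrogen.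

What is new in the product? C4-C1 rises to a double bond. C1 now bears the chlorine and the former H4, and C4 bears its other hydrogen and the methylene group.

And how far off is the silicon? One methylene carbon stands between silicon and C4, which puts silicon two bonds from C4. None of the bonds to silicon changes, and the three methyl groups on it stay as drawn.

Barriers from the reactant at its lowest located minimum, in electronic energy, in the gas phase, on geometries optimised at B3LYP-D3(BJ)/def2-SVP. This step's barrier reads 4.8 kcal/mol at B3LYP-D3(BJ)/def2-SVP and 4.2 kcal/mol at ωB97M-V/def2-TZVP, a move by -0.6 kcal/mol. Over 117 steps of the class, computed alike, that change has a median of +0.8 kcal/mol; its middle eight tenths run from -0.7 kcal/mol to +2.2 kcal/mol: this step lies inside that span. In eight of ten or more of these steps the class's median, added to the barrier at B3LYP-D3(BJ)/def2-SVP, gave the barrier at ωB97M-V/def2-TZVP to within 1.5 kcal/mol: on a next step of the class computed alike allow for that much. For this step too the sum came within the allowance: 5.6 kcal/mol, 1.4 kcal/mol from its barrier at ωB97M-V/def2-TZVP; taken as it is, the barrier at B3LYP-D3(BJ)/def2-SVP misses that at ωB97M-V/def2-TZVP by 0.6 kcal/mol; this step is one of the 117 steps counted.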